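What happens, bond by bond and in energy, in the step `COC[C:5]([N-:1][N+:2]#[C:8]C)=[O:4]>>COC[c:5]1[n:1][n:2][c:8](C)[o:4]1`?

C8-O4 is the one bond that has to form, and no bond has to break outright. Around it the drawn orders shift: C5-O4 drops to a single bond, N1-C5 rises to a double bond, and C8-N2 goes from triple to double. The minus on N1 and the plus on N2 of the drawing are gone in the product. The step drawn here, read from left to right, is a ring closure of an N-acyl nitrile imine to a 1,3,4-oxadiazole.

O4 is the carbonyl oxygen on C5, and C8 is the carbon at the end of the triple bond to N2, with N1 standing between C5 and N2. O4 and C8 are therefore the two ends of the chain O4, C5, N1, N2, C8. The ring of the product has five atoms: two carbons, two nitrogens and one oxygen. C5 carries the methoxymethyl group and C8 a methyl group, and neither group changes a bond as drawn.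

Does the path pass through an intermediate? How close are O4 and C8 at the saddle point, and how far have the bonds moved there? How high is the barrier, and where does the step end?

The path has a single stage, and its saddle point has a single imaginary frequency of 226i cm-1. The optimised saddle point has C8-O4 measuring 2.30 Å at the transition state. The product has C8-O4 measuring 1.36 Å at the product end of the path.

By bond order is meant the Wiberg bond order in the IAO basis, by charge the IAO charge, at B3LYP-D3(BJ)/def2-SVP. The new bond stands at a C8-O4 bond order of 0.22 at the transition state, and C8-O4 has made 16% of its change in bond order. The neighbouring bonds show a C5-O4 bond order of 1.62, an N1-C5 bond order of 1.25 and a C8-N2 bond order of 2.27.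

Which end of the new bond changes its charge on the way to this point? O4 carries -0.47 e on O4 at the reactant end of the path and -0.46 e on O4 at the transition state. C8 carries 0.10 e on C8 at the reactant end of the path and 0.19 e on C8 at the transition state. This is an early transition state.

How high is the climb to this saddle point? The level is ωB97M-V/def2-TZVP//B3LYP-D3(BJ)/def2-SVP in the gas phase and the energies are given in electronic energy with zero-point energy, unless something else is named; a barrier is counted from the reactant at its lowest located minimum. The calculation gives a barrier in electronic energy with zero-point energy above the reactant at its lowest located minimum at ωB97M-V/def2-TZVP//B3LYP-D3(BJ)/def2-SVP in the gas phase that comes to 4.6 kcal/mol.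

What does a polar continuum do to that climb? Going from the gas phase to the SMD (solvation model based on density) continuum model of acetonitrile at B3LYP-D3(BJ)/def2-SVP, in electronic energy, raises the barrier, counted from the reactant at its lowest located minimum, by 1.6 kcal/mol.

The step ends with a reaction energy in electronic energy with zero-point energy between the separate, relaxed molecules of the two sides at ωB97M-V/def2-TZVP//B3LYP-D3(BJ)/def2-SVP in the gas phase that comes to -38.3 kcal/mol.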